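In `O=[c:8]1[o:6][c:9](-c2cccc(-c3ccco3)c2)[n:5][s:7]1>>O=[C:8]=[O:6].c1cc(-c2ccco2)cc([C:9]#[N+:5][S-:7])c1` the bonds to break are C9-O6 and S7-C8, and no bond has to be made between atoms that were apart. No second reagent is drawn: one molecule goes in and two come out. The starting material has a ring of five atoms. Going round it, the carbonyl carbon C8 is joined to O6, O6 to C9, C9 to N5, N5 to S7, and S7 to C8. The carbonyl oxygen is the only group on C8, and it stands outside the ring. N5, S7 and O6 carry no groups of their own. C9 bears a benzene ring, and that benzene ring carries a furan ring in the meta position relative to C9. The furan is attached through the carbon next to its own oxygen. One product is carbon dioxide: C8 now bears two oxygens, and C8-O6 rises to a double bond. The other product is an open chain in which C9-N5 is a triple bond, N5 bears a formal positive charge, and S7, now bound to N5 alone, bears a formal negative charge.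

41 reactions that we have computed ourselves make up a card (a summary in numbers, counted over reactions of one class) of this reaction's class: each is, as drawn, a loss of carbon dioxide from a 1,3,4-oxathiazol-2-one to a nitrile sulfide; these reactions all start from a 5-phenyl-1,3,4-oxathiazol-2-one with a group in the meta position. Energies are electronic energies at ωB97M-V/def2-TZVP//B3LYP-D3(BJ)/def2-SVP in the gas phase; a barrier counts from the minimum at the reactant end of the path. The barriers on the card centre on a median of 41.3 kcal/mol and, for eight of ten, stay between 40.7 kcal/mol and 41.9 kcal/mol. With each member left out in turn, the median of the others misses its barrier by 0.5 kcal/mol on the mean and comes within two kcal/mol for 100% of them. For this reaction the estimate, the median of the other members, is 41.3 kcal/mol. For this reaction the calculation gives a barrier of 41.1 kcal/mol. This reaction's barrier falls inside the span of eight of ten of the card's barriers. The estimate came out 0.2 kcal/mol too high, a miss smaller than the card's mean error of 0.5 kcal/mol. At the saddle point, for C9-O6 eight of ten of the card's reactions have 2.05 Å to 2.06 Å, the card estimates 2.05 Å, and the calculation gives 2.05 Å; for S7-C8 eight of ten of the card's reactions have 2.18 Å to 2.20 Å, the card estimates 2.19 Å, and the calculation gives 2.19 Å.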